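The bonds to be made and broken are read from the labelled reaction `C[CH:1]=[C:5]=O.O=[C:6]=[CH:3]F>>C[C@H:1]1[C:5](=O)[C@H:3](F)[C:6]1=O`. The step drawn here, read from left to right, is a [2+2] cycloaddition of two ketenes to a cyclobutane-1,3-dione. Two bonds form, C1-C6 and C5-C3, and each joins an atom of one ketene to an atom of the other. No bond between two atoms is lost outright. Instead, C1-C5 drops to a single bond and C3-C6 drops to a single bond; these are the two carbon-carbon double bonds of the reactants. One molecule, `C[CH:1]=[C:5]=O`, is methylketene. C1 bears the methyl group and one hydrogen, and its double bond leads to C5, the oxygen-bearing carbon of this ketene, which has a double bond to oxygen on its other side. The other molecule, `O=[C:6]=[CH:3]F`, is fluoroketene. C3 bears the fluorine and one hydrogen, and its double bond leads to C6, the oxygen-bearing carbon of this ketene. Each new bond therefore runs from a carbon with a substituent to an oxygen-bearing carbon of the partner: C1 to C6, and C3 to C5. Neither reactant contains a ring, and neither is drawn with a formal charge. The product, `C[C@H:1]1[C:5](=O)[C@H:3](F)[C:6]1=O`, contains a new ring of four carbon atoms, running C1, C5, C3, C6 and back to C1. C5 and C6 stand opposite each other in this ring and each keeps its double bond to oxygen. C1 now bears the methyl group and one hydrogen beside its two ring bonds, C3 the fluorine and one hydrogen beside its own, and both are drawn with a defined configuration. On geometries from B3LYP-D3(BJ)/def2-SVP throughout: electronic energies in the gas phase, with barriers from the separated molecules. This step's barrier reads 4.3 kcal/mol at B3LYP-D3(BJ)/def2-SVP and 5.7 kcal/mol at B3LYP-D3(BJ)/def2-TZVP, a move by +1.4 kcal/mol. The 99 steps of its class computed alike show +3.0 kcal/mol in the median for that change, eight of ten between +1.7 kcal/mol and +4.0 kcal/mol: this step lies under the lower end of that span. The barrier at B3LYP-D3(BJ)/def2-SVP with the class's median added came within 1.3 kcal/mol of the barrier at B3LYP-D3(BJ)/def2-TZVP in eight of ten or more of these steps: allow for as much on a next step of the class. For this step the sum did not come within the allowance: 7.3 kcal/mol, 1.6 kcal/mol from its barrier at B3LYP-D3(BJ)/def2-TZVP; with nothing added the two barriers lie 1.4 kcal/mol apart; this step is one of the 99 steps counted.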